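Note to self, start with the groups at the reacting atoms in `CO/[CH:7]=[CH:4]/[CH:9]=[CH:6]/C.N#C[C:3]#[C:2]C#N>>CO[C@@H:7]1[CH:4]=[CH:9][C@H:6](C)[C:3](C#N)=[C:2]1C#N`: a methoxy group on C7, a methyl group on C6, and one cyano group on each of C3 and C2. The step drawn here, read from left to right, is a Diels-Alder reaction with an alkyne as the dienophile. The left side holds two molecules. The diene `C/[CH:6]=[CH:9]/[CH:4]=[CH:7]/OC` is an open chain with double bonds at C4-C7 and C6-C9, linked by the single bond C9-C4, and C7 and C6 each carry one hydrogen. The alkyne `N#C[C:3]#[C:2]C#N` holds the triple bond C3-C2, with no hydrogen on C3 or C2. The right side is one molecule, `CO[C@@H:7]1[CH:4]=[CH:9][C@H:6](C)[C:3](C#N)=[C:2]1C#N`, a six-membered carbon ring that runs C7, C4, C9, C6, C3, C2. Two bonds are new there: C6-C3 forms and C7-C2 forms. Gone on the right are the double bond at C4-C7 and the one at C6-C9: each drops to a single bond. C9-C4 rises to a double bond, and C3-C2 drops to a double bond. In the ring, C7 bears the methoxy group and one hydrogen, C6 bears the methyl group and one hydrogen, and both are stereocentres with their configuration drawn. The two levels differ in how the energy is computed, not in the structures: the geometries are those of B3LYP-D3(BJ)/def2-SVP; reaction energies are differences between the separate, relaxed molecules of the two sides; all energies are electronic energies in the gas phase. For this step the calculation gives a reaction energy of -59.6 kcal/mol at M06-2X/def2-TZVP and of -64.4 kcal/mol at ωB97M-V/def2-TZVP; that is a shift of -4.8 kcal/mol. Within the class, over 393 counted steps, shifts run from -4.7 kcal/mol to -2.4 kcal/mol in eight cases of ten, with a median of -3.6 kcal/mol; this step is among those counted and lies under that span. For a further step in this class, the estimate of the reaction energy at ωB97M-V/def2-TZVP is the value at M06-2X/def2-TZVP less 3.6 kcal/mol, give or take 1.2 kcal/mol, as far as that span reaches from the median; what the margin covers is the shift's spread among the counted steps, not the error of either level. On this step: -59.6 kcal/mol less 3.6 kcal/mol gives -63.2 kcal/mol, against -64.4 kcal/mol at ωB97M-V/def2-TZVP, a gap of 1.2 kcal/mol, inside the margin; the rule aside, 4.8 kcal/mol separates the value at M06-2X/def2-TZVP from the value at ωB97M-V/def2-TZVP; a step beyond the span's end nearer the median can still lie inside the margin, which is the span's longer side.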